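Look at the groups around the reacting atoms in this reaction: `CCC[C@@H:3]([SiH3:1])[C:4](C)=[O:6]>>CCC/[CH:3]=[C:4](/C)[O:6][SiH3:1]`. As drawn, from left to right, this step is a 1,3-shift of a silyl group from carbon to oxygen.

What do you have on the left? A ketone. Its carbonyl carbon, C4, carries a methyl group and is double-bonded to O6. Next to it stands C3, a stereocentre bearing a propyl chain, one hydrogen and Si1, and Si1 carries three hydrogens of its own.

And on the right? A silyl enol ether. Here O6 links C4 to Si1, C4 still has its methyl group, and C3 has its propyl chain and one hydrogen, with no stereocentre left at that carbon.

Which bonds change? Si1-O6 is the new bond, and Si1-C3 breaks. C3-C4 rises to a double bond, and C4-O6 drops to a single bond.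

The energies are electronic, in the gas phase; only the level of the energy changes: the geometries are those of B3LYP-D3(BJ)/def2-SVP; by reaction energy is meant the difference between the reactant and the product, each at its lowest located minimum. At M06-2X/def2-TZVP this step's reaction energy is -11.3 kcal/mol; at ωB97M-V/def2-TZVP it is -7.9 kcal/mol; the shift is +3.4 kcal/mol. In this class, with 203 steps counted, the shift has a median of +2.9 kcal/mol, eight of ten from +2.5 kcal/mol to +3.4 kcal/mol; this step is among those counted and lies at the upper end of that span. For a further step in this class, add 2.9 kcal/mol to the value at M06-2X/def2-TZVP, and the result estimates its reaction energy at ωB97M-V/def2-TZVP, give or take 0.5 kcal/mol (how far the span above reaches from its median); the margin is on the shift between the two levels alone, not on how accurate either level is. On this step: -11.3 kcal/mol plus 2.9 kcal/mol gives -8.4 kcal/mol, against -7.9 kcal/mol at ωB97M-V/def2-TZVP, a gap of 0.5 kcal/mol, inside the margin.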